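`CO[C:5](=O)[CH:9]=[O:6]`

Let us put the bonds on the whiteboard. C5-O6 forms, and C5-C9 breaks. Those are the two changes that the drawn structures ask of us, and all three atoms sit next to one another in the starting material.

We start from `CO[C:5](=O)[CH:9]=[O:6]`. C5 is the ester carbon: it carries the methoxy oxygen, its own carbonyl oxygen, and C9. C9 is the aldehyde carbon, with one hydrogen and a double bond to O6. On the other side of the arrow we draw `CO[C:5](=O)[O+:6]=[CH-:9]`. There the ester carbon is attached to O6, O6 carries a formal positive charge, and C9 is left at the end of the chain with its hydrogen and a formal negative charge. So the ester group walks from one end of the aldehyde double bond to the other, from carbon to oxygen.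

What does the saddle point look like for such a walk? C5 is leaving C9 while it reaches for O6, and C9 and O6 stay joined, so at the transition state the reacting atoms form a ring of three atoms: C5, C9 and O6.

Now the questions that we cannot answer with a pen. How high is the barrier for this shift? How far above the reactant does the charge-separated product lie? And how far does the answer depend on the level that we ask?

We need a convention for the energies, and here it is: what follows is electronic energy at B3LYP-D3(BJ)/def2-SVP in the gas phase wherever nothing else is named, with each barrier counted from the minimum at the reactant end of the path.

At the geometry's own level the shift of the ester group costs a 78.3 kcal/mol barrier in electronic energy above the minimum at the reactant end of the path at B3LYP-D3(BJ)/def2-SVP in the gas phase. For the product we find a reaction energy in electronic energy between the minima at the two ends of the path at B3LYP-D3(BJ)/def2-SVP in the gas phase that comes to 61.0 kcal/mol.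

We keep these geometries and take the other levels one after another. The nearest name comes next, and it yields a 77.9 kcal/mol barrier in electronic energy above the minimum at the reactant end of the path at B3LYP/def2-SVP//B3LYP-D3(BJ)/def2-SVP in the gas phase. Set against the starting level, going from B3LYP-D3(BJ)/def2-SVP to B3LYP/def2-SVP//B3LYP-D3(BJ)/def2-SVP, in electronic energy in the gas phase, moves the barrier, counted from the minimum at the reactant end of the path, by 0.4 kcal/mol, which counts as about the same.

Then we change to the next level on our list, where the saddle point stands at a 75.9 kcal/mol barrier in electronic energy above the minimum at the reactant end of the path at M06-2X/def2-TZVP//B3LYP-D3(BJ)/def2-SVP in the gas phase. Here going from B3LYP-D3(BJ)/def2-SVP to M06-2X/def2-TZVP//B3LYP-D3(BJ)/def2-SVP, in electronic energy in the gas phase, lowers the barrier, counted from the minimum at the reactant end of the path, by 2.4 kcal/mol. The product comes with a reaction energy in electronic energy between the minima at the two ends of the path at M06-2X/def2-TZVP//B3LYP-D3(BJ)/def2-SVP in the gas phase that comes to 57.8 kcal/mol.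

One name remains on the whiteboard, and its single points return a 76.0 kcal/mol barrier in electronic energy above the minimum at the reactant end of the path at ωB97M-V/def2-TZVP//B3LYP-D3(BJ)/def2-SVP in the gas phase. For the product there is a reaction energy in electronic energy between the minima at the two ends of the path at ωB97M-V/def2-TZVP//B3LYP-D3(BJ)/def2-SVP in the gas phase that comes to 57.7 kcal/mol. As for the barrier, going from B3LYP-D3(BJ)/def2-SVP to ωB97M-V/def2-TZVP//B3LYP-D3(BJ)/def2-SVP, in electronic energy in the gas phase, lowers the barrier, counted from the minimum at the reactant end of the path, by 2.3 kcal/mol.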